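`c1coc([C:1](/[CH:2]=[CH:8]\[CH:5]=[CH2:3])=[CH2:6])n1`

An oxazole ring, bonded through the carbon between its oxygen and its nitrogen, sits on C1 of the reactant `[CH2:3]=[CH:5]/[CH:8]=[CH:2]\[C:1](=[CH2:6])c1ncco1`. C1 also carries a terminal methylene group, C6, and is joined on its other side to C2, so three double bonds alternate with two single bonds along the chain C6, C1, C2, C8, C5, C3. C2, C8 and C5 each carry one hydrogen and no other group, and C3 is a second terminal methylene group. The middle double bond, C8-C2, is drawn cis, with C1 and C5 on the same side of it. The reaction as labelled is `c1coc([C:1](/[CH:2]=[CH:8]\[CH:5]=[CH2:3])=[CH2:6])n1>>c1coc([C:1]2=[CH:2][CH:8]=[CH:5][CH2:3][CH2:6]2)n1`. Reading it forward, the two methylene ends are the only atoms that gain a new neighbour: C3-C6 forms, and the open chain of six carbons closes on itself. The product `[CH:8]1=[CH:5][CH2:3][CH2:6][C:1](c2ncco2)=[CH:2]1` holds a six-membered all-carbon ring with two double bonds in it. Three double bonds as drawn thus become two, and the new single bond makes up the difference. The two double bonds of the product lie between C1 and C2 and between C8 and C5, each where the reactant has a single bond. Every bond of the chain changes its drawn order, yet no hydrogen moves and no atom of the oxazole ring takes part in the changes. The oxazole ring stays on C1, which now belongs to a ring double bond, and C3 and C6 end up as neighbouring methylene groups of the ring. All of this belongs to one reaction step. How high is its barrier?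

No structure was relaxed in a solvent: each number there rests on single points at the gas-phase geometries and is set against the gas phase; energies are electronic, at B3LYP-D3(BJ)/def2-SVP, the barrier counted from the minimum at the reactant end of the path; 0.5 kcal/mol or less counts as about the same. For the closure of C3-C6 the calculation gives a barrier of 17.8 kcal/mol in the gas phase. The conductor-like model lowers the barrier by 0.4 kcal/mol in acetonitrile and lowers it by 0.2 kcal/mol in toluene: both count as about the same as in the gas phase. SMD lowers the barrier by 1.0 kcal/mol in acetonitrile and lowers it by 0.7 kcal/mol in toluene. Between the conductor-like model and SMD the barrier differs most for acetonitrile: by 0.6 kcal/mol, SMD's being the lower. Charges are IAO charges. The labelled atoms are the six chain carbons as drawn, C1, C2, C8, C5, C3 and C6: C3-C6 forms, C5-C8 and C2-C1 rise to double bonds, and C3-C5, C8-C2 and C1-C6 drop to single bonds. At the transition state the labelled atoms bear about as much charge, signs aside, as at the reactant end of the path. Take 100 steps computed alike whose labelled atoms bear about as much charge, signs aside, at the transition state: acetonitrile in the conductor-like model lowers the barrier in 51 of them, leaves it about the same in 33 and raises it in 16; this step is among the 33 with about the same barrier; in SMD acetonitrile lowers this step's barrier.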